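`COC(=O)C[C:7](CC(=O)OC)=[O+:1][O-:6].C[OH:4]>>COC(=O)C[C:7](CC(=O)OC)([O:1][OH:6])[O:4]C`

`COC(=O)C[C:7](CC(=O)OC)=[O+:1][O-:6].[OH2:4]>>COC(=O)C[C:7](CC(=O)OC)([O:1][OH:6])[OH:4]`

Taken from left to right as drawn, the one reaction is an addition of the O-H bond of a single water or alcohol molecule across a carbonyl oxide, computed in the gas phase and so is the other.

One group separates the two reactions: the group on O4 is a methyl group in the methyl member and a hydrogen atom, distinct from H4, in the hydrogen member. On the left-hand side of each reaction stand two separate molecules. One is the same in both members: the carbonyl oxide, whose carbon C7 bears two methylene arms, each ending in a methyl ester, and a double bond to O1. O1 carries a formal positive charge and is bonded to O6, which carries a formal negative charge. The other molecule is methanol in the methyl member and water in the hydrogen member, with O4 bonded to H4. On the right-hand side stands one neutral molecule. Two bonds are new there: C7-O4 forms, and O6-H4 forms. O4-H4 breaks. C7-O1 drops to a single bond, and the formal charges on O1 and O6 are gone. The changed group sits directly on O4, an atom whose bonds change, on both sides. On the left-hand side it shares O4 with H4, an atom of the bond that breaks. On the right-hand side it shares O4 with C7, which places it next to C7, while the former H4 stands on O6, at the end of the chain from C7 through O1.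

The same structures, optimised at B3LYP-D3(BJ)/def2-SVP, are used for both kinds of energy, and the harmonic frequencies come from that level; a difference of 1.0 kcal/mol or less is too close to call; above that, the lower reaction energy is the more negative or less positive one; only the kind of energy changes; level and medium stay B3LYP-D3(BJ)/def2-SVP and the gas phase; one definition serves both members: right-hand side less left-hand side, taken between the separate, relaxed molecules of the two sides; free energy is meant at 298.15 K, with each molecule as an ideal gas at 1 atm; where two molecules become one, the free motion of two is traded for vibration in one, and the entropy so lost puts the reaction energy in free energy above the electronic one.

Taken in electronic energy, the reaction energy is -49.5 kcal/mol in the methyl member's case and -50.9 kcal/mol in the hydrogen member's; the hydrogen member's reaction energy is the lower of the two, by 1.4 kcal/mol.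

For the reaction energy in free energy the calculation returns -32.3 kcal/mol for the methyl member and -34.7 kcal/mol for the hydrogen member; the two differ by 2.4 kcal/mol, with the hydrogen member the lower.

The difference, the hydrogen member's reaction energy less the methyl member's, is itself a reaction energy: that of a formal exchange, the hydrogen member's reaction run forwards and the methyl member's run backwards.

The methyl member's reaction energy shifts by +17.2 kcal/mol between electronic energy and free energy; the hydrogen member's shifts by +16.2 kcal/mol; that takes the difference from -1.4 kcal/mol to -2.4 kcal/mol: a change of 1.0 kcal/mol.

The count for this class covers 132 pairs built from 95 reactions: this change of the kind of energy shifts a reaction energy by 15.4 kcal/mol and the difference within a pair by 0.7 kcal/mol, median sizes; in eight pairs out of ten the difference changes by at most 1.6 kcal/mol; of 87 pairs with a lower member in electronic energy, that member is still the lower in free energy in 79, the other one in 1, and the call is too close in 7; that count includes this pair.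

If the pair is a new one of this class, take the difference as it stands in electronic energy and use that value in free energy: eight pairs out of ten stay within 1.6 kcal/mol; the lower member stays the lower in 79 of 87 pairs that can be ranked; for a single reaction energy the median shift is 15.4 kcal/mol, two times the difference's 0.7 kcal/mol or more; whether the harmonic treatment is right in itself, these counts do not say.

This pair: a change of 1.0 kcal/mol in the difference, within the 1.6 kcal/mol that covers eight pairs in ten; the hydrogen member stays the lower member, in electronic energy and in free energy.

How often such an estimate holds was counted on some computed cases of the class; for further cases it may hold less often.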